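`Cl[C:3]([CH:9]=[CH2:1])=[CH2:2].O=C1CC[CH:5]=[C:8]1Br`

Bonds to make, C1-C5 and C2-C8, and the bonds that have to give way for them, all stand labelled in the reaction as drawn: `Cl[C:3]([CH:9]=[CH2:1])=[CH2:2].O=C1CC[CH:5]=[C:8]1Br>>O=C1CC[C@@H:5]2[CH2:1][CH:9]=[C:3](Cl)[CH2:2][C@:8]12Br`. The step drawn here, read from left to right, is a Diels-Alder reaction.

The diene `[CH2:1]=[CH:9][C:3](=[CH2:2])Cl` is a chain of four carbons, running C1, C9, C3, C2, with double bonds C1-C9 and C3-C2 and a single bond C9-C3 between them. C1 and C2 are its two methylene ends. Chlorine sits on C3, an inner carbon of the chain, and C9 carries one hydrogen. The partner `O=C1CC[CH:5]=[C:8]1Br` is a ketone in a ring of five carbons, and the carbon-carbon double bond of that ring is C5-C8. C8 carries bromine and is bonded to the carbonyl carbon. C5 carries one hydrogen and is bonded to a ring methylene.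

C2, the methylene end on the chlorine-bearing carbon, bonds to C8, the bromine-bearing carbon. C1, the other methylene end, bonds to C5. Those are the two bonds that form. C1-C9, C3-C2 and C5-C8 each drop to a single bond, and C9-C3 rises to a double bond. At the saddle point the reacting atoms form a ring of six atoms, and the shape is endo.

The product `O=C1CC[C@@H:5]2[CH2:1][CH:9]=[C:3](Cl)[CH2:2][C@:8]12Br` has a new six-membered carbon ring, fused to the five-membered ring along C5-C8. C8 is now a quaternary carbon bearing bromine, C5 keeps its hydrogen, and both are drawn as stereocentres.

On geometries from B3LYP-D3(BJ)/def2-SVP throughout: electronic energies in the gas phase, with barriers from the separated molecules. 24.6 kcal/mol at B3LYP/def2-SVP, 12.1 kcal/mol at B3LYP-D3(BJ)/def2-SVP: this step's barrier moves by -12.5 kcal/mol between the two. Over 3,831 steps of the class, computed alike, that change has a median of -10.5 kcal/mol; its middle eight tenths run from -12.3 kcal/mol to -9.0 kcal/mol: this step lies under the lower end of that span. In eight of ten or more of these steps the class's median, added to the barrier at B3LYP/def2-SVP, gave the barrier at B3LYP-D3(BJ)/def2-SVP to within 1.8 kcal/mol: on a next step of the class computed alike allow for that much. On this step itself 24.6 kcal/mol with the median added gives 14.1 kcal/mol, 2.0 kcal/mol from the 12.1 kcal/mol at B3LYP-D3(BJ)/def2-SVP: outside that allowance.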